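Look at the groups, everyone: in `CC[C:3]1=[C:8](C(F)(F)F)[O:4][C:2](=[O:10])[C:7]1=[O:6]>>CC[C:3]([C:8](C(F)(F)F)=[O:4])=[C:7]=[O:6].[C-:2]#[O+:10]` an ethyl group sits on C3 and a trifluoromethyl group on C8, the two ends of the ring's carbon-carbon double bond. The step drawn here, read from left to right, is a loss of carbon monoxide from a furan-2,3-dione to an alpha-oxoketene. What does the reactant `CC[C:3]1=[C:8](C(F)(F)F)[O:4][C:2](=[O:10])[C:7]1=[O:6]` hold? It is a ring of five atoms, C3, C8, O4, C2 and C7, with O4 as its one ring oxygen. You see two carbonyl groups side by side: C2 is an ester carbon, bonded to O10 and O4, and C7 is a ketone carbon, bonded to O6 and C3. Which bonds must break? Two of them, O4-C2 and C2-C7, and both have C2 in common. What leaves? C2 with O10, as carbon monoxide, `[C-:2]#[O+:10]`, where C2-O10 rises to a triple bond. And what of the remaining atoms? Look at `CC[C:3](=[C:7]=[O:6])[C:8](=[O:4])C(F)(F)F`: O4-C8 rises to a double bond, giving a ketone carbon at C8, and C3-C8 drops to a single bond. C7-C3 rises to a double bond, and C7 is now the central carbon of the ketene, bonded to C3 and O6. The geometries are those optimised in the gas phase, and a solvent model enters by single-point energies on them; the level is B3LYP-D3(BJ)/def2-SVP throughout, and the kind of energy is electronic; as its zero a barrier has the reactant at its lowest located minimum. This step's barrier is 28.4 kcal/mol in the gas phase and 30.7 kcal/mol in a conductor-like polarizable continuum model of acetonitrile; that makes a shift of +2.3 kcal/mol. Among the steps counted for the class, 368 in all, the shift of the barrier has +3.1 kcal/mol as its median and +1.8 kcal/mol to +3.7 kcal/mol as the span of eight in ten; this step belongs to those counted and lies within that span. Turning to a further step of this class, the class's rule gives that step's barrier in the conductor-like model of acetonitrile as the one in the gas phase plus 3.1 kcal/mol, in most cases within 1.3 kcal/mol, the farthest that the span runs from its median; the margin is as wide as the shift scatters in the class and says nothing of a model's accuracy. Carried out on this step, the rule gives 28.4 kcal/mol plus 3.1 kcal/mol, that is 31.5 kcal/mol, and the calculation in the conductor-like model of acetonitrile has 30.7 kcal/mol; the two lie 0.8 kcal/mol apart, inside the margin; with nothing added the gap would be 2.3 kcal/mol.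

How often such an estimate holds was counted on some computed cases of the class; for further cases it may hold less often.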